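Let us put `[H]/[N:1]=[C:2](\C)[CH:7](C)[NH:3][CH3:8]` on the board and read it as drawn. N1 is an imine nitrogen that carries one hydrogen and is doubly bonded to C2. C2 bears a methyl group and is joined to C7. C7 bears a methyl group of its own, one hydrogen, and the amine nitrogen N3. N3 carries a hydrogen and the methyl carbon C8, and H8 is one of the hydrogens on C8.

On the right we have two fragments, `[NH:3]=[CH2:8]` and `C/[C:2]([NH2:1])=[CH:7]/C`. Reading across the arrow, N1-H8 forms, while H8-C8 breaks and C7-N3 breaks. C8-N3 rises to a double bond, C2-C7 rises to a double bond, and C2-N1 drops to a single bond. At the saddle point the reacting atoms N1, C2, C7, N3, C8 and H8 form a ring of six atoms.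

The saddle point and the minima on both sides of it are optimised at B3LYP-D3(BJ)/def2-SVP in the gas phase, and every other level we have is a single point on those geometries. What we want to know is this: how high is the barrier for this fragmentation, and how much does the answer depend on which level we ask? How much of it is the dispersion term?

Before any number goes on the board we fix our convention: energies are given in electronic energy at B3LYP-D3(BJ)/def2-SVP in the gas phase, unless something else is named, and a barrier is counted from the minimum at the reactant end of the path.

We begin with the dispersion term, staying within the geometry's own level: at B3LYP-D3(BJ)/def2-SVP, in electronic energy, the D3(BJ) dispersion term moves the barrier, counted from the minimum at the reactant end of the path, by 0.7 kcal/mol, which counts as about the same.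

Next we change level and keep the geometries. As the calculation has it, going from B3LYP-D3(BJ)/def2-SVP to M06-2X/def2-TZVP//B3LYP-D3(BJ)/def2-SVP, in electronic energy in the gas phase, raises the barrier, counted from the minimum at the reactant end of the path, by 6.3 kcal/mol. For the remaining level, going from B3LYP-D3(BJ)/def2-SVP to ωB97M-V/def2-TZVP//B3LYP-D3(BJ)/def2-SVP, in electronic energy in the gas phase, raises the barrier, counted from the minimum at the reactant end of the path, by 7.9 kcal/mol.

With the shifts written down, we can set the barriers themselves beside them, in the same order of levels, and let each number stand with the name of the level it belongs to. For this step, on the geometries optimised at B3LYP-D3(BJ)/def2-SVP, the saddle point's and those of the minima on both sides, the barrier in electronic energy above the minimum at the reactant end of the path in the gas phase comes to 44.6 kcal/mol at B3LYP-D3(BJ)/def2-SVP, 45.3 kcal/mol at B3LYP/def2-SVP, 51.0 kcal/mol at M06-2X/def2-TZVP and 52.6 kcal/mol at ωB97M-V/def2-TZVP.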